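What does this bicyclic compound turn into, and how do I correct the energy of that step?

Start with the reactant as drawn, `C[C@@:7]12[N:8]=[N:5][C@@H:10](C(c3cccs3)=[CH:6]1)[N:1]=[N:2]2`. A methyl group sits on C7 and a hydrogen on C10, and these two carbons are the bridgeheads, linked by three bridges: N8 and N5, N2 and N1, and C6 with an unlabelled carbon. That unlabelled carbon, next to C10, carries a thiophene ring, and C6 carries a hydrogen. The product side holds two molecules: `C[c:7]1[n:8][n:5][cH:10]c(-c2cccs2)[cH:6]1`, a pyridazine with the methyl group on C7 and the thiophene ring on its unlabelled carbon, and `[N:1]#[N:2]`, dinitrogen, made up of N1 and N2.

As drawn, from left to right, this step is a retro-Diels-Alder loss of dinitrogen from the bicyclic adduct of an azine and an alkyne.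

Two bonds break, C7-N2 and N1-C10, and no new bond joins atoms that were apart in the reactant. C7 and C10, four-connected stereocentres in the reactant, are three-connected ring atoms in the product. The N2-N1 bond, drawn double in the reactant, is triple in dinitrogen. In the six-membered ring, C7-N8, C7-C6 and C10-N5 gain double-bond character, and N5-N8, drawn double in the reactant, loses double-bond character.

The level is B3LYP-D3(BJ)/def2-SVP in the gas phase, for geometries and harmonic frequencies too; the two reaction energies told here are taken between the separate, relaxed molecules of the two sides, as the product side's energy less the reactant side's; the class is one in which one molecule becomes two; each species counts as an ideal gas at 1 atm, 298.15 K. The electronic reaction energy of this step, -58.9 kcal/mol, becomes -72.2 kcal/mol in free energy: the correction amounts to -13.3 kcal/mol. -12.4 kcal/mol is the entropy term by itself: splitting one molecule into two trades vibration for translation and rotation; beside the entropy term stands -0.9 kcal/mol of zero-point energy and thermal enthalpy. Across all classes, over 8,144 computed steps in which one molecule becomes two (none larger than 24 non-hydrogen atoms), the median of the corrections is -15.1 kcal/mol and four in five fall between -17.1 kcal/mol and -13.3 kcal/mol; without a class to go by, the estimate is the electronic reaction energy less 15.1 kcal/mol, give or take 2.0 kcal/mol. The margin is too narrow for some kinds of splitting, though, which take off about 18 kcal/mol. In this class by itself 44 steps are counted: a median correction of -13.4 kcal/mol, with four in five from -14.2 kcal/mol to -13.1 kcal/mol; the step told here stands inside that range. Knowing the class sharpens the estimate: take 13.4 kcal/mol off the electronic reaction energy of a further step to reach the one in free energy, margin 0.8 kcal/mol, that range's farthest reach from its median; neither margin says how accurate a reaction energy is at this level: each measures the spread of the correction. On this step the coarser rule gives -74.0 kcal/mol against -72.2 kcal/mol computed: 1.8 kcal/mol apart, inside the coarser rule's margin of 2.0 kcal/mol. With the class's median instead, -58.9 kcal/mol less 13.4 kcal/mol makes -72.3 kcal/mol, 0.1 kcal/mol away from the computed -72.2 kcal/mol, inside the class's margin of 0.8 kcal/mol; here the class's rule comes nearer.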